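The question: when `[CH:8]#[N+:5][NH-:2]` adds across the triple bond of `CCCC[C:1]#[CH:3]`, which bonds does each of the two possible orientations make, what do their transition states look like, and how high is each barrier?

The ring in which the bonds change has five atoms: C8, N5 and N2 from one molecule, C1 and C3 from the other. In the three-atom chain, C8 is a carbon with one hydrogen, N5 in the middle bears the positive formal charge, and N2 at the other end bears one hydrogen and the negative formal charge. In the other molecule, C1 carries the butyl chain and C3 carries a hydrogen. C8 and N2 each need a partner from the triple bond, and there are exactly two ways of pairing them.

One way is the substituted carbon at carbon path, `[CH:8]#[N+:5][NH-:2].CCCC[C:1]#[CH:3]>>CCCC[c:1]1[cH:8][n:5][nH:2][cH:3]1`. Here C8-C1 forms and N2-C3 forms. In the product `CCCC[c:1]1[cH:8][n:5][nH:2][cH:3]1`, the butyl-bearing C1 is bonded to C8 and C3, and N2 is bonded to C3.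

The other way is the substituted carbon at nitrogen path, `[CH:8]#[N+:5][NH-:2].CCCC[C:1]#[CH:3]>>CCCC[c:1]1[nH:2][n:5][cH:8][cH:3]1`. Here C8-C3 forms and N2-C1 forms. In the product `CCCC[c:1]1[cH:3][cH:8][n:5][nH:2]1`, the butyl-bearing C1 is bonded to N2 and C3.

On both paths, C8-N5 and C1-C3 start as triple bonds and end as ring bonds. The same five atoms close up each time, and only the pairing differs. Three things are open. How long are the new bonds at each saddle point? How high is each barrier? What sets the two saddle points apart?

Start with the geometries. For the pairing of C8 with C1, the optimised structure has C8-C1 at 2.30 Å and N2-C3 at 2.42 Å at the transition state of the substituted carbon at carbon path. For the pairing of C8 with C3, the optimised structure has C8-C3 at 2.29 Å and N2-C1 at 2.48 Å at the transition state of the substituted carbon at nitrogen path.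

Next come the energies of these two structures. Unless something else is named, an energy here is an electronic energy at ωB97M-V/def2-TZVP on geometries from B3LYP-D3(BJ)/def2-SVP in the gas phase and a barrier is counted from the separated molecules. The barrier in electronic energy above the separated molecules at ωB97M-V/def2-TZVP//B3LYP-D3(BJ)/def2-SVP in the gas phase on the substituted carbon at carbon path, 10.6 kcal/mol, and that on the substituted carbon at nitrogen path, 9.7 kcal/mol, are about the same. Expressed as a gap, the barrier in electronic energy above the separated molecules at ωB97M-V/def2-TZVP//B3LYP-D3(BJ)/def2-SVP in the gas phase of the substituted carbon at nitrogen path and that of the substituted carbon at carbon path lie 0.9 kcal/mol apart, which counts as about the same. For the two paths side by side, the substituted carbon at nitrogen path and the substituted carbon at carbon path lie too close to name a winner.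

What, then, distinguishes the two saddle points? The atoms worth inspecting are the two carbons of the triple bond, which exchange partners between the paths. By bond order is meant the Wiberg bond order in the IAO basis, by charge the IAO charge, at B3LYP-D3(BJ)/def2-SVP. The pairing of C8 with C1 carries -0.05 e on C1 at the transition state of the substituted carbon at carbon path and -0.23 e on C3. The pairing of C8 with C3 carries -0.26 e on C3 at the transition state of the substituted carbon at nitrogen path and -0.01 e on C1.

And the two ends of the three-atom chain? The two paths are about the same in the charge on C8 and the charge on N2, all at the transition state.

How do the two new bonds of the substituted carbon at carbon path compare in progress? C8-C1 and N2-C3 are about equally far along at the transition state of the substituted carbon at carbon path.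

Where along the reaction coordinate do the saddle points stand? The transition state is early in both paths.

Now the two ring products, each relaxed as a separate molecule. The reaction energy in electronic energy between the separate, relaxed molecules of the two sides at ωB97M-V/def2-TZVP//B3LYP-D3(BJ)/def2-SVP in the gas phase on the substituted carbon at carbon path, -109.0 kcal/mol, is higher than that on the substituted carbon at nitrogen path, -110.9 kcal/mol.

The calculation that supplied the geometries has barriers of its own as well. For the pairing of C8 with C1 it has a barrier of 7.7 kcal/mol in electronic energy above the separated molecules at B3LYP-D3(BJ)/def2-SVP in the gas phase on the substituted carbon at carbon path. For the pairing of C8 with C3 it has a barrier of 6.7 kcal/mol in electronic energy above the separated molecules at B3LYP-D3(BJ)/def2-SVP in the gas phase on the substituted carbon at nitrogen path.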